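Let us start with what the drawing shows. The reactant `O[CH:7]1[N:8]=[N:1][NH:2][NH:9]1` is a ring of five atoms: one carbon, C7, and four nitrogens. C7 carries a hydroxyl group and a hydrogen, and it is bonded to N8 on one side and to N9 on the other. N8 is doubly bonded to N1, N1 is singly bonded to N2, and N2 is singly bonded to N9. Both N2 and N9 carry a hydrogen. The products are `[H]/[N:9]=[CH:7]\O` and `[N+:1](=[N-:8])=[NH:2]`. So the ring has to come apart in two places: C7-N8 breaks, and N2-N9 breaks. What leaves on one side is the chain of N8, N1 and N2, in which N1-N2 rises to a double bond; what leaves on the other is C7 with N9 and the hydroxyl group, and there C7-N9 rises to a double bond.

What would somebody say who has only these drawings? The forecaster reasoned that a ring splitting into two fragments in this way should pass through a single transition state with no intermediate on the way. It reasoned that positive character developing on C7 would be shared by the oxygen and by the lone pair on N9. The forecaster thought that this help would let C7-N8 give way before N2-N9, which it pictured as a plain single bond with no such assistance. The forecaster assumed that the splitting would cost about as much energy as it returns or somewhat more, so it expected the transition state to lie toward the product side. A barrier value was guessed as well.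

Now we walk along the path, and we need two conventions on the board. For the energies, unless something else is named, an energy here is an electronic energy at B3LYP-D3(BJ)/def2-SVP in the gas phase, and a barrier is counted from the minimum at the reactant end of the path. For the bonds, the bond orders are of Wiberg's kind, in the IAO basis and the charges are IAO charges.

We look at the two ring bonds that have to go, near the reactant end. In the calculation, 5% into the stretch of the path in which the bonds change, the electronic energy at B3LYP-D3(BJ)/def2-SVP in the gas phase stands at 5.8 kcal/mol above the minimum at the reactant end of the path; C7-N8 is 1.59 Å long (bond order 0.88), N2-N9 is 1.56 Å long (0.91).

Where does the top of the hill lie? In the computed path the transition state comes at 50% of the stretch of the path in which the bonds change. On that location, the blind forecast that the transition state would be late does not hold: judged by how far the bond changes have come, the transition state is central.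

How high is it? The path's own level gives a barrier of 28.0 kcal/mol in electronic energy above the minimum at the reactant end of the path at B3LYP-D3(BJ)/def2-SVP in the gas phase. A single-point energy on the same geometries yields a barrier of 35.8 kcal/mol in electronic energy above the minimum at the reactant end of the path at ωB97M-V/def2-TZVP//B3LYP-D3(BJ)/def2-SVP in the gas phase. As for the height, the blind forecast of 33.0 kcal/mol for the barrier in electronic energy above the minimum at the reactant end of the path at B3LYP-D3(BJ)/def2-SVP in the gas phase lies 5.0 kcal/mol over the calculated value.

Next we ask how the two breaking bonds stand to one another. The calculation finds that C7-N8 is half changed at 50% of the stretch of the path in which the bonds change, while N2-N9 is half changed at 47% of that stretch. Concerning the sequence, the blind forecast that C7-N8 would change before N2-N9 along the path stays open: the calculation does not settle it.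

Then the product end, where we look again at the same two distances, now between the two fragments. Here 99% into the stretch of the path in which the bonds change, the electronic energy at B3LYP-D3(BJ)/def2-SVP in the gas phase stands at 8.9 kcal/mol above the minimum at the reactant end of the path; C7-N8 is 2.35 Å long (bond order 0.09), N2-N9 is 2.34 Å long (0.07).

What remains is the shape of the whole path. The blind forecast that the path would run in one stage holds: along the path the bonds change in one stage.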